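`C=[CH2:8].C[C:5](N)=[O:3]`

Own notes, drawing before anything else. In acetamide, C5 is the carbonyl carbon: it carries a methyl group and an amino group, and its double bond goes to O3, which bears nothing else. In ethene, C8 is one of the two alkene carbons: it carries H8 and a second hydrogen, and its double bond goes to a methylene end. The step as drawn: `C=[CH2:8].C[C:5](N)=[O:3]>>C=[CH:8][C:5](C)(N)[OH:3]`. The steps of one class all share one pattern of changing bonds between the same elements; in this step a carbon-carbon bond forms, a hydrogen-oxygen bond forms, a carbon-hydrogen bond breaks and a carbon-oxygen double bond becomes a single bond; the members are steps that start from two molecules, taken from a public data set and computed anew. The sorting looks at the changing bonds and at which of them share an atom, at nothing beyond in the molecules; the members hold up to 10 non-hydrogen atoms. Two molecules go in and one comes out, an addition of a carbon-hydrogen bond of ethene across the carbonyl group of acetamide. In labels: C8-H8 breaks, O3-H8 forms, C5-C8 forms, and C5-O3 drops to a single bond. At the saddle point C8, H8, O3 and C5 make up a ring of four atoms. New in the product: C5 now bears four single bonds, to the methyl group, the amino group, a hydroxyl oxygen and a vinyl group. O3 is that hydroxyl oxygen and bears the former H8, and C8 is the vinyl carbon bound to C5, holding its double bond to the methylene end and one hydrogen left. The two barriers are taken from the separated molecules; one level serves throughout, B3LYP-D3(BJ)/def2-SVP in the gas phase, for geometries and harmonic frequencies too; in this class two molecules meet at the saddle point. A barrier with zero-point energy is the electronic barrier plus the change in the energy that vibrations retain at absolute zero. In electronic energy the barrier is 70.1 kcal/mol, with zero-point energy 68.6 kcal/mol: this step's correction comes to -1.5 kcal/mol. Among 86 steps of this class the correction runs from -2.9 kcal/mol to -1.0 kcal/mol in four cases of five, with -2.0 kcal/mol as its median; the step told here lies inside that range. To estimate a further step of this class, take 2.0 kcal/mol off its electronic barrier and expect to be within 1.0 kcal/mol, as for at least four in five counted steps. Here: 70.1 kcal/mol less 2.0 kcal/mol leaves 68.1 kcal/mol, against 68.6 kcal/mol computed: 0.5 kcal/mol apart, inside the margin.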